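`C=C/[CH:6]=[CH:7]\[CH:5]=[CH:9]/[CH2:4]c1ccccc1Cl>>C=C[CH2:6]/[CH:7]=[CH:5]\[CH:9]=[CH:4]\c1ccccc1Cl`

`C=C/[CH:6]=[CH:7]\[CH:5]=[CH:9]/[CH2:4]c1ccoc1>>C=C[CH2:6]/[CH:7]=[CH:5]\[CH:9]=[CH:4]\c1ccoc1`

One class holds both reactions shown: taken from left to right as drawn, either one is a [1,5]-sigmatropic hydrogen shift.

The 2-chlorophenyl member and the 3-furyl member share one open chain of seven carbon atoms and the same named atoms. On the left-hand side of each reaction, a vinyl group at one end of the chain is bonded to C6, and the chain continues through C7, C5 and C9 to C4. Here C4 is a saturated carbon that carries H4, a second hydrogen and a ring. The double bonds of this stretch are C7-C6 and C9-C5. On the right-hand side, the former H4 stands on C6, and C4 carries one hydrogen and the ring. The H4-C6 bond forms and the H4-C4 bond breaks. C4-C9 rises to a double bond, and C5-C7 rises to a double bond. C9-C5 drops to a single bond, and C7-C6 drops to a single bond. The one group that is changed is the ring. The 2-chlorophenyl member has a benzene ring with chlorine on the carbon next to the point of attachment. The 3-furyl member has a five-membered ring with one oxygen atom, attached through a carbon that is not bonded to oxygen. On both sides, this group stands directly on C4, an atom whose bonds change.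

Either member's reaction energy is a difference between the reactant and the product, each at its lowest located minimum: right-hand side less left-hand side; neither the kind of energy nor the medium changes: each number is an electronic reaction energy in the gas phase; a difference of 1.0 kcal/mol or less is too close to call; above that, the lower reaction energy is the more negative or less positive one; the structures of reactants and products were optimised once, at B3LYP-D3(BJ)/def2-SVP, and both levels use them.

The 2-chlorophenyl member has a reaction energy of 2.2 kcal/mol at B3LYP-D3(BJ)/def2-SVP, the 3-furyl member one of 0.1 kcal/mol: the 3-furyl member is lower in reaction energy by 2.1 kcal/mol.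

The 2-chlorophenyl member's reaction energy at ωB97M-V/def2-TZVP amounts to 1.9 kcal/mol, the 3-furyl member's to -0.3 kcal/mol; the difference comes to 2.2 kcal/mol, and the lower value belongs to the 3-furyl member.

On paper, the 3-furyl member's reaction forwards and the 2-chlorophenyl member's backwards add up to an exchange, whose energy is the 3-furyl member's reaction energy less the 2-chlorophenyl member's.

Between B3LYP-D3(BJ)/def2-SVP and ωB97M-V/def2-TZVP the shifts in reaction energy are -0.3 kcal/mol for the 2-chlorophenyl member, -0.4 kcal/mol for the 3-furyl member; that takes the difference from -2.1 kcal/mol to -2.2 kcal/mol: a change of 0.1 kcal/mol.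

Within the class (243 counted pairs from 139 reactions), this change of level shifts a reaction energy by 1.9 kcal/mol and the difference within a pair by 0.7 kcal/mol, median sizes; in eight pairs out of ten the difference changes by at most 1.9 kcal/mol; 143 pairs can be ranked at B3LYP-D3(BJ)/def2-SVP, and at ωB97M-V/def2-TZVP the ranking is unchanged in 106, reversed in none and lost, as too close, in 37; this pair is one of the pairs counted for the class.

Looking ahead to the next pair of this class, the difference at ωB97M-V/def2-TZVP can be put equal to the one at B3LYP-D3(BJ)/def2-SVP, a rule that is off by 1.9 kcal/mol or less eight times out of ten; of the 143 ranked pairs the ranking survives in 106; a difference changes by 0.7 kcal/mol in the median, a reaction energy on its own shifts by 1.9 kcal/mol: at least twice as much; whether either level is right in itself, these counts do not say.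

In this pair the difference changes by 0.1 kcal/mol, within the rule's 1.9 kcal/mol; at B3LYP-D3(BJ)/def2-SVP as at ωB97M-V/def2-TZVP, the lower reaction energy belongs to the 3-furyl member.

How often such an estimate holds was counted on some computed cases of the class; for further cases it may hold less often.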